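What happens, bond by bond, in the step `C[C:12]1=[CH:3][CH:8]=[C:5](C(F)(F)F)[CH2:10][CH2:9]1.Cl[C:13]#[CH:1]>>C[c:12]1[cH:3][cH:8][c:5](C(F)(F)F)[cH:10][cH:9]1.Cl[CH:13]=[CH2:1]`, and where does it end?

Two bonds form, H10-C1 and H9-C13, and two break, H10-C10 and C9-H9. H10 moves from C10 to C1, and H9 moves from C9 to C13. As drawn, from left to right, this step is a transfer of two hydrogens from a cyclohexadiene to an alkyne, drawn as one step. Partner A is `C[C:12]1=[CH:3][CH:8]=[C:5](C(F)(F)F)[CH2:10][CH2:9]1`, which bears H10, C3, C5, H9, C8, C9, C10 and C12, and partner B is `[CH:1]#[C:13]Cl`, which bears C1 and C13.

In partner A, C10 and C9 are neighbours in the ring, and each carries the hydrogen it hands over. C10 is bonded to C5, which carries the trifluoromethyl group. C9 is bonded to C12, which carries the methyl group. In partner B, C13 carries the chlorine and C1 carries a hydrogen. Neither partner is symmetrical, which leaves three questions open. Do the two hydrogens move as a pair, or does one run ahead of the other? How far has each bond come at the saddle point? Which partner gives up charge?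

The optimised saddle point has a single imaginary frequency of 1114i cm-1. Its four reacting bonds stand with H10-C1 at 1.53 Å and H9-C13 at 1.51 Å and H10-C10 at 1.24 Å and C9-H9 at 1.24 Å at the transition state. As for the two hydrogens, along the path the bonds change in one stage. Pair by pair, along the path H10-C10 and C9-H9 change together, and along the path H9-C13 and H10-C1 change together.

For the progress of each bond, a scale is needed: charges are IAO charges and bond orders are Wiberg bond orders in the IAO basis, at B3LYP-D3(BJ)/def2-SVP. The two new bonds show H10-C1 with a bond order of 0.29 at the transition state and H9-C13 with a bond order of 0.30. The two old bonds show H10-C10 with a bond order of 0.62 and C9-H9 with a bond order of 0.62. Two ring bonds give the state of partner A: C10-C9 with a bond order of 1.11 and C12-C3 with a bond order of 1.67. The link between the two alkyne carbons in partner B is C1-C13 with a bond order of 2.39. On average the four forming and breaking bonds stand at 32% of their change in bond order, with a synchronicity of 0.98 at the transition state. The saddle point is early. On the charge, partner A has given up 0.13 e of charge at the transition state, and partner B has taken up 0.13 e of charge at the transition state.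

How high is the step? Here the level is ωB97M-V/def2-TZVP//B3LYP-D3(BJ)/def2-SVP in the gas phase, energies are told in electronic energy with zero-point energy and a barrier is measured from the complex of the two partners, save where something else is named. The calculation gives a barrier of 32.9 kcal/mol in electronic energy with zero-point energy above the complex of the two partners at ωB97M-V/def2-TZVP//B3LYP-D3(BJ)/def2-SVP in the gas phase.

Where does the step end? The products are `Cc1ccc(C(F)(F)F)cc1` and `C=CCl`, and the path closes with a reaction energy that comes to -53.8 kcal/mol in electronic energy with zero-point energy between the minima at the two ends of the path at ωB97M-V/def2-TZVP//B3LYP-D3(BJ)/def2-SVP in the gas phase.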